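`[N-:2]=[N+:7]=[O:8].CC(=O)C1=CC(=O)[CH:1]=[CH:5]C1=O`

The ring of reacting atoms at the saddle point has five members, and the labels of the reaction name them, N2, N7, O8, C1 and C5: `[N-:2]=[N+:7]=[O:8].CC(=O)C1=CC(=O)[CH:1]=[CH:5]C1=O>>CC(=O)C1=CC(=O)[C@H:1]2[O:8][N:7]=[N:2][C@H:5]2C1=O`.

As drawn, from left to right, this step is a 1,3-dipolar cycloaddition of nitrous oxide to an alkene.

Which atoms does the nitrous oxide bring? It is `[N-:2]=[N+:7]=[O:8]`, a chain of three atoms with N7 in the centre and N2 and O8 at its ends. As drawn, N2 carries a formal negative charge, N7 a formal positive charge, and O8 none. N2-N7 and O8-N7 are both drawn as double bonds.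

What does the other molecule bring? It is `CC(=O)C1=CC(=O)[CH:1]=[CH:5]C1=O`, a benzoquinone: a six-membered carbon ring with two ring carbonyl groups opposite each other and two carbon-carbon double bonds. One of these double bonds carries an acetyl group on one of its carbons. The other is C1-C5, and each of its two carbons bears one hydrogen and is bonded to a ring carbonyl carbon. The carbonyl carbon beside C5 is also bonded to the ring carbon that bears the acetyl group.

Which bonds change between these atoms? Two bonds form: O8-C1 and N2-C5. C1-C5 drops to a single bond, and O8-N7 drops to a single bond. N2-N7 is drawn as a double bond on both sides of the arrow. The formal charges on N2 and N7 are gone in the drawn product.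

What is new in the product? It is `CC(=O)C1=CC(=O)[C@H:1]2[O:8][N:7]=[N:2][C@H:5]2C1=O`. A new ring of carbon, oxygen and nitrogen atoms shares C1-C5 with the six-membered ring. C1 now bears oxygen and C5 bears nitrogen, each beside its one hydrogen, and both are drawn with a defined configuration.

B3LYP-D3(BJ)/def2-SVP for energies, geometries and harmonic frequencies alike, ideal gases at 298.15 K and 1 atm each; in this class two molecules meet at the saddle point, and barriers count from the separated molecules. From electronic to Gibbs free energy a barrier adds three changes: zero-point energy, thermal enthalpy, and entropy times minus the temperature. 26.0 kcal/mol in electronic energy, 37.7 kcal/mol in free energy: a correction of +11.7 kcal/mol. By itself the entropy term is +11.9 kcal/mol: two molecules that moved freely are one unit at the saddle point, and that motion is now vibration. 76 reactions of the class are counted: their median correction is +12.0 kcal/mol, and four of five run from +11.7 kcal/mol to +12.3 kcal/mol; here it lies at the lower end of that range. Among these reactions a correction of +12.0 kcal/mol brought the electronic barrier to the one in free energy, within a margin of 0.3 kcal/mol, in at least four cases in five. 26.0 kcal/mol plus 12.0 kcal/mol makes 38.0 kcal/mol; computed: 37.7 kcal/mol; the gap, 0.3 kcal/mol, lies inside the margin.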